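The forecaster could see the two structures, the bonds that change, the level of theory and the medium, and it saw no number of the calculation. Partner A is `COC(=O)[C:2](C#N)=[N+:9]=[N-:5]`, which bears C2, N5 and N9, and partner B is `N#C[C:8]#[C:6]C#N`, which bears C6 and C8. C2, N9 and N5 make up the diazo unit of partner A, with a positive formal charge on N9 and a negative one on N5. C2 also carries an ester group and a cyano group. In partner B, C6 and C8 are joined by a triple bond, with a cyano group on each of the two carbons. C2-C8 and N5-C6 are the new bonds, and they close a five-membered ring of C2, N9, N5, C6 and C8. As drawn, that ring has a double bond between N9 and N5, a double bond between C6 and C8, and a single bond between C2 and N9.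

The forecaster pictured the diazo unit as the three-atom component and the triple bond as the two-atom component. It reasoned that C2 would remain the softer and more nucleophilic end of the dipole despite its deactivation. It expected the carbon-carbon contact C2-C8 to be shorter than the nitrogen-carbon contact N5-C6 at the transition state, with both still beyond bonding range. The forecaster concluded that long forming bonds and a partly bent triple bond would place the transition state midway between the separated molecules and the closed ring. The forecaster reasoned that the ester and cyano groups on C2 would drain electron density from that carbon. Both partners were expected to want the role of electron acceptor. The usual donor-acceptor complementarity was expected to be largely missing, and the barrier was expected to stand above that of an unsubstituted diazo closure.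

In the calculation, along the path the bonds change in one stage. How far apart do the reacting atoms stand at the saddle point? The optimised structure has a C2-C8 distance of 2.19 Å at the transition state; the forecast of 2.25 Å for C2-C8 is 0.06 Å longer than the calculated value and counts as a hit. The same structure holds an N5-C6 distance of 2.19 Å; the forecast of 2.55 Å for N5-C6 is 0.36 Å longer than the calculated value. The closed ring has a C2-C8 distance of 1.51 Å at the product end of the path and an N5-C6 distance of 1.44 Å.

How far have the bonds come at that point? By bond order is meant the Wiberg bond order in the IAO basis, by charge the IAO charge, at B3LYP-D3(BJ)/def2-SVP. Here the bond order of C2-C8 at the transition state, 0.32, and that of N5-C6, 0.30, are about the same. Within the old frameworks the saddle point has a bond order of 1.18 for C2-N9 at the transition state, a bond order of 2.20 for C8-C6 and a bond order of 2.36 for N9-N5. C2-C8 stands at 34% of its change in bond order, and N5-C6 stands at 28% of its change in bond order. On average the two forming bonds stand at 31% of their change in bond order, with a synchronicity of 0.91 at the transition state. The blind forecast that the transition state would be central does not hold: this is an early transition state.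

Which way does charge move between the partners? The frontier orbitals include the HOMO of partner A at -7.4 eV at B3LYP-D3(BJ)/def2-SVP and the LUMO of partner B at -3.3 eV at B3LYP-D3(BJ)/def2-SVP. Between the two partners, the gap from the HOMO of partner A to the LUMO of partner B at B3LYP-D3(BJ)/def2-SVP, 4.1 eV, is smaller than the gap from the HOMO of partner B to the LUMO of partner A at B3LYP-D3(BJ)/def2-SVP, 6.2 eV. Partner A has given up 0.18 e of charge at the transition state, and partner B has taken up 0.18 e of charge at the transition state.

What remains is the energy of the step. What follows is electronic energy at ωB97M-V/def2-TZVP on geometries from B3LYP-D3(BJ)/def2-SVP in the gas phase wherever nothing else is named, with each barrier counted from the separated molecules. The calculation assigns the step a reaction energy of -36.2 kcal/mol in electronic energy between the separate, relaxed molecules of the two sides at ωB97M-V/def2-TZVP//B3LYP-D3(BJ)/def2-SVP in the gas phase. What does it cost to bring the two partners into the geometry of the saddle point? Here the electronic distortion energy of partner B at B3LYP-D3(BJ)/def2-SVP in the gas phase, 15.3 kcal/mol, is smaller than that of partner A, 21.0 kcal/mol. The 21.0 kcal/mol of electronic energy to distort partner A, the 15.3 kcal/mol of electronic energy to distort partner B and the electronic interaction energy of -19.0 kcal/mol between them add up to the barrier of 17.3 kcal/mol in electronic energy above the separated molecules at B3LYP-D3(BJ)/def2-SVP in the gas phase. Going from the gas phase to a conductor-like polarizable continuum model of acetonitrile at B3LYP-D3(BJ)/def2-SVP, in electronic energy, moves the barrier, counted from the separated molecules, by 0.6 kcal/mol, which counts as about the same.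

How high is the saddle point across the methods? With the saddle point and the minima on both sides kept as optimised at B3LYP-D3(BJ)/def2-SVP, the barrier in electronic energy above the separated molecules in the gas phase comes to 17.3 kcal/mol at B3LYP-D3(BJ)/def2-SVP, 19.8 kcal/mol at B3LYP-D3(BJ)/def2-TZVP, 18.3 kcal/mol at PBE0-D3(BJ)/def2-TZVP, 20.6 kcal/mol at ωB97X-D/def2-SVP and 20.3 kcal/mol at ωB97M-V/def2-TZVP. The blind forecast of 23.0 kcal/mol for the barrier in electronic energy above the separated molecules at ωB97M-V/def2-TZVP//B3LYP-D3(BJ)/def2-SVP in the gas phase lies 2.7 kcal/mol over the calculated value.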